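Student: I have these two molecules drawn; what happens between them, and how high is the barrier?

Tutor: Let us begin with the drawn structures: `C(c1ccccc1)[C@@H](/[CH:5]=[CH:2]/C(=O)CCc1ccccc1)O.C1[CH:9]=[CH:7][CH:6]=[CH:3]1>>c1(ccccc1)CCC(=O)[C@@H:2]1[C@H:5]([C@H:9]2[CH:7]=[CH:6][C@@H:3]1C2)[C@H](Cc1ccccc1)O`. On the left stands the substrate. C2 and C5 are joined by a double bond. C2 carries the ketone carbonyl group, whose far side is a two-carbon chain ending in a phenyl ring. C5 carries a carbon with a hydroxyl group and a benzyl group. Beside it stands the cyclopentadiene, a five-membered ring with double bonds between C9 and C7 and between C6 and C3, a single bond between C7 and C6, and a methylene group joining C3 to C9. In the product, C5 is bonded to C9 and C2 is bonded to C3: C5-C9 forms and C2-C3 forms. There, C2 and C5 are joined by a single bond, as are C9 and C7, and C6 and C3, while C6 and C7 share a double bond.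

The drawing shows a Diels-Alder reaction.

Before any numbers, consider a forecast. The forecaster saw the drawings, the bonds that change, the method and what was asked, and no number. The forecaster reasoned that the two new bonds would form in one step but unevenly. It argued that the ketone carbonyl would polarise the double bond between C2 and C5. It expected C5 to be the electrophilic end, with the larger coefficient in the acceptor orbital. It therefore expected C5-C9 to be clearly shorter than C2-C3 in the transition state. The forecaster thought the oxygen near C5 would make that difference a little smaller, but it judged that the carbonyl would remain the dominant polarising group.

For the barrier, the forecaster pictured dispersion between the phenyl-bearing arms and the diene holding the partners together. It expected part of that contact to be lost at the compact transition state, and that loss should raise the barrier. The forecaster thought the substituent on C5 would hinder approach. The forecaster also reasoned that nothing in the gas phase would stabilise charge separation.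

Now to the calculation. Behind both energies and geometries stands the neural network potential OrbMol v2. The potential stands in for ωB97M-V with def2-TZVPD. A small network taught on like steps at the potential's target DFT level corrected both geometries and energies. The scale is gas-phase electronic energy, from the two partners' complex.

Take the bond at C5 and C9. The computed structure has C5-C9 at 2.09 Å at the saddle. The forecast of 2.12 Å for C5-C9 is 0.03 Å longer than the calculated value.

On the other new bond, the calculation gives C2-C3 of length 2.41 Å in the transition structure. The forecast of 2.42 Å for C2-C3 is 0.01 Å longer than the calculated value.

Set side by side, C2-C3 at the saddle, 2.41 Å, is longer than C5-C9, 2.09 Å. For comparison, the computation shows C5-C9 at 1.56 Å at the end of the path and C2-C3 at 1.57 Å at the path's product end.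

Now the bond orders. Wiberg bond orders and charges are from GFN2-xTB. The two new bonds carry a bond order of 0.38 for C5-C9 at the transition state and a bond order of 0.21 for C2-C3. The substrate's double bond comes out with a bond order of 1.45 for C2-C5. In the ring of the cyclopentadiene stand a bond order of 1.43 for C9-C7, a bond order of 1.38 for C7-C6 and a bond order of 1.53 for C6-C3.

As for the two partners, the substrate has taken up electron density at the transition state, and the cyclopentadiene has given up electron density at the saddle point.

That leaves the energies. The step comes with an energy of reaction of -28.4 kcal/mol from start to end of the path.

And how high is the barrier you asked about? The computation shows a barrier that comes to 14.2 kcal/mol. The blind guess of 18.0 kcal/mol for the barrier lies 3.8 kcal/mol over the calculated value. The start is one located arrangement of the partners, in one conformer, which need not be the lowest.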